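`C[C:2](=[S:7])[O:8][c:9]1ccccc1Oc1ccccc1`

One group differs. The ring carbon next to C9 carries a phenoxy group in `C[C:2](=[S:7])[O:8][c:9]1ccccc1Oc1ccccc1` and a propanoyl group in `CCC(=O)c1cccc[c:9]1[O:8][C:2](C)=[S:7]`. Both molecules undergo one step, drawn here for the phenoxy member: `C[C:2](=[S:7])[O:8][c:9]1ccccc1Oc1ccccc1>>C[C:2]([S:7][c:9]1ccccc1Oc1ccccc1)=[O:8]`. The aryl ring moves from O8 to S7: C9-S7 forms and C9-O8 breaks, while C2-S7 drops to a single bond and O8-C2 rises to a double bond. The varied group stands on no atom that gains or loses a bond. Its ring carbon is bonded directly to C9, the atom that trades O8 for S7.

Open questions: what does swapping this neighbour do to the barrier? Where do the two bonds at C9 stand at each transition state? What charge sits on C9 there?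

Energies first: unless something else is named, barriers are counted from the reactant at its lowest located minimum and given in electronic energy, in the gas phase, at ωB97M-V/def2-TZVP//B3LYP-D3(BJ)/def2-SVP. In the calculation, from the phenoxy member to the propanoyl member the barrier in electronic energy above the reactant at its lowest located minimum at ωB97M-V/def2-TZVP//B3LYP-D3(BJ)/def2-SVP in the gas phase goes down by 3.4 kcal/mol, from 44.1 kcal/mol to 40.7 kcal/mol.

Next the transition states, with one convention for the rest of these notes: charges are IAO charges and bond orders are Wiberg bond orders in the IAO basis, at B3LYP-D3(BJ)/def2-SVP. The bond being lost comes up for inspection now: how long is C9-O8 in each member? C9-O8 at the transition state of the propanoyl member, 1.80 Å, is shorter than that bond at the transition state of the phenoxy member, 1.86 Å. Then the new bond: how long is C9-S7? C9-S7 at the transition state of the propanoyl member, 2.20 Å, is shorter than that bond at the transition state of the phenoxy member, 2.28 Å. How do these two bonds stand against each other in the phenoxy member? At the transition state of the phenoxy member, C9-O8 and C9-S7 are about equally far along. As for the place on the path, the transition state is central in both members.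

Where does the step end? Going on to the products, the reaction energy in electronic energy between the reactant and the product, each at its lowest located minimum at ωB97M-V/def2-TZVP//B3LYP-D3(BJ)/def2-SVP in the gas phase for the propanoyl member, -11.9 kcal/mol, is higher than that for the phenoxy member, -13.3 kcal/mol. The barriers again, now with the geometry method: the barrier in electronic energy above the reactant at its lowest located minimum at B3LYP-D3(BJ)/def2-SVP in the gas phase for the phenoxy member, 41.9 kcal/mol, is higher than that for the propanoyl member, 40.3 kcal/mol.

Back to the transition states and the atoms that trade bonds, S7 to start with: the charge on S7 at the transition state of the propanoyl member, 0.03 e, is more positive than that at the transition state of the phenoxy member, -0.01 e. The departing O8 carries -0.35 e on O8 at the transition state of the phenoxy member and -0.33 e on O8 at the transition state of the propanoyl member. Then the ring atom at the centre of the change: the charge on C9 at the transition state of the propanoyl member, 0.17 e, is more positive than that at the transition state of the phenoxy member, 0.11 e.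

Does the charge on C9 go along with the barrier here?

In this pair the lower barrier in electronic energy above the reactant at its lowest located minimum at ωB97M-V/def2-TZVP//B3LYP-D3(BJ)/def2-SVP in the gas phase goes with the more positive charge on C9 at the transition state.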